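Start, all of you, with what you can read off the drawing: `C[C:2](C)=[O+:5][O-:8].FC(F)C1([OH:4])CCCC1>>C[C:2](C)([O:5][OH:8])[O:4]C1(C(F)F)CCCC1`. On the left stands `C[C:2](C)=[O+:5][O-:8]`. Its C2 carries two methyl groups and a double bond to O5. O5 bears a formal plus charge, and O8, the oxygen joined to it, bears a formal minus charge. Next to it you see the alcohol `[OH:4]C1(C(F)F)CCCC1`. This molecule has a five-membered carbon ring. One ring carbon carries the hydroxyl group, O4 with its H4, and a difluoromethyl group as well. On the right, in `C[C:2](C)([O:5][OH:8])[O:4]C1(C(F)F)CCCC1`, C2 carries its two methyl groups, O4 and O5, and the former H4 is bonded to O8. As drawn, from left to right, this step is an addition of the O-H bond of a single water or alcohol molecule across a carbonyl oxide, computed in the gas phase.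

What has to happen, then? Two bonds form and one breaks: C2-O4 forms, O8-H4 forms, O4-H4 breaks. C2-O5 drops to a single bond. So H4 changes its oxygen, from O4 to O8, and the alcohol's oxygen ends up on C2.

Now the ground rules for the numbers you are about to meet. For everything below, the level is B3LYP-D3(BJ)/def2-SVP in the gas phase, the energies are given in electronic energy and a barrier is counted from the complex of the two partners, unless something else is named. For the bonds, the bond orders are of Wiberg's kind, in the IAO basis.

Where does the transition state lie? The transition state comes at 35% of the stretch of the path in which the bonds change. Look there at C2-O4, O8-H4 and O4-H4: 35% into the stretch of the path in which the bonds change, the electronic energy at B3LYP-D3(BJ)/def2-SVP in the gas phase stands at 12.7 kcal/mol above the complex of the two partners; C2-O4 is 2.04 Å long (bond order 0.32), O8-H4 is 1.29 Å long (0.39), O4-H4 is 1.17 Å long (0.50).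

How high is that saddle point? The calculation puts the climb at a barrier of 12.7 kcal/mol above the complex of the two partners, in electronic energy at B3LYP-D3(BJ)/def2-SVP in the gas phase. Beside it stands a barrier of 13.3 kcal/mol above the complex of the two partners, in electronic energy at ωB97M-V/def2-TZVP//B3LYP-D3(BJ)/def2-SVP in the gas phase.

How do the three bonds stand against each other at the transition state? C2-O4, O8-H4 and O4-H4 are about equally far along at the transition state. And how far have they come by then? The three forming and breaking bonds have made 35% of their change in bond order at the transition state, on average: by that measure (under 40% early, over 60% late) it is early; where it lies on the way, in per cent of the stretch, is another measure.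

Take H4 next: do O8-H4 and O4-H4 change together or one after the other? Along the path O8-H4 and O4-H4 change together. In numbers, O8-H4 reaches half of its change at 38% of the stretch of the path in which the bonds change, and O4-H4 reaches half of its change at 39% of that stretch. And what about C2-O4, the bond between the two partners? C2-O4 reaches half of its change at 45% of that stretch. For the path as a whole, along the path the bonds change in one stage.

Now follow the path on and look once more at C2-O4, O8-H4 and O4-H4: 96% into the stretch of the path in which the bonds change, the electronic energy at B3LYP-D3(BJ)/def2-SVP in the gas phase stands at 10.6 kcal/mol below the complex of the two partners; C2-O4 is 1.50 Å long (bond order 0.87), O8-H4 is 0.98 Å long (0.79), O4-H4 is 1.81 Å long (0.08).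

Note that the point at 96% of that stretch is not the path's end: its energy stands 6.8 kcal/mol above the minimum at the product end of the path. For the step as drawn, the calculation gives a -17.4 kcal/mol reaction energy between the minima at the two ends of the path, in electronic energy at B3LYP-D3(BJ)/def2-SVP in the gas phase.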